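Let us start at the reactant end of the path, with a six-membered ring that holds two nitrogen atoms. Here is the whole step, with labels on the reacting atoms: `CO[C:8]1=[CH:5][C@H:7](C)[N:4]=[N:2][CH2:6]1>>CO[C:8](/[CH:5]=[CH:7]/C)=[CH2:6].[N:4]#[N:2]`. The step drawn here, read from left to right, is a retro-Diels-Alder loss of dinitrogen from a 3,6-dihydropyridazine to a diene.

Walk round the ring with me. C8 carries the methoxy group and is double-bonded to C5. C5 is joined to C7, and C7 carries the methyl group. C7 is bonded to N4, N4 is double-bonded to N2, and N2 is bonded to C6. C6 is a methylene carbon bonded to C8, and that brings you back to where you began.

What has to change to get from the left side to the right side? Compare them atom by atom. C7-N4 breaks, and C6-N2 breaks. That is two bonds lost from the ring, and N2 and N4 leave as dinitrogen. N2-N4 is double in the ring and triple in the departing molecule. Now the carbon chain that stays behind: C7-C5 rises to a double bond, C8-C6 rises to a double bond, and C5-C8 drops to a single bond. The methoxy group stays on C8, and the methyl group stays on C7.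

So you have a list of changes, and the drawing leaves some questions open. How high is the barrier on the way? Where along the path does the transition state lie? And do C6-N2 and C7-N4 change together or one after the other?

You need two conventions for the walk. What follows is electronic energy at B3LYP-D3(BJ)/def2-SVP in the gas phase wherever nothing else is named, with each barrier counted from the minimum at the reactant end of the path. By bond order is meant the Wiberg bond order in the IAO basis, by charge the IAO charge.

Put your eye on the two ring bonds to nitrogen, the ones that must break. At 2% of the stretch of the path in which the bonds change the electronic energy at B3LYP-D3(BJ)/def2-SVP in the gas phase is 2.3 kcal/mol above the minimum at the reactant end of the path, with C7-N4 at 1.57 Å (bond order 0.88), C6-N2 at 1.57 Å (0.89).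

How high is the pass? The calculation puts the climb at a 7.9 kcal/mol barrier in electronic energy above the minimum at the reactant end of the path at B3LYP-D3(BJ)/def2-SVP in the gas phase, with an 11.2 kcal/mol barrier in electronic energy above the minimum at the reactant end of the path at ωB97M-V/def2-TZVP//B3LYP-D3(BJ)/def2-SVP in the gas phase beside it.

And where does the pass stand? The transition state lies at 26% of the stretch of the path in which the bonds change. Judged by how far the bond changes have come, the transition state is early.

Now the question of sequence. Take the two breaking bonds one by one: C7-N4 reaches half of its change at 35% of the stretch of the path in which the bonds change, and C6-N2 reaches half of its change at 35% of that stretch. What about the saddle point itself? C6-N2 and C7-N4 are about equally far along at the transition state. And over the whole course? Along the path C6-N2 and C7-N4 change together. Along the path the bonds change in one stage.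

Carry your eye on along the path and look once more at the same two ring bonds. At 96% of the stretch of the path in which the bonds change the electronic energy at B3LYP-D3(BJ)/def2-SVP in the gas phase is 25.3 kcal/mol below the minimum at the reactant end of the path, with C7-N4 at 2.44 Å (bond order 0.06), C6-N2 at 2.52 Å (0.06). At 96% of that stretch the path is not yet at its end: the energy there lies 12.0 kcal/mol above the minimum at the product end of the path. For the whole step the calculation gives a -37.3 kcal/mol reaction energy in electronic energy between the minima at the two ends of the path at B3LYP-D3(BJ)/def2-SVP in the gas phase.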